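`N#C[C:6]1=[CH:1][CH:5]=[CH:9]C1.C[CH:4]=[O:7]>>C[C@@H:4]1[C@@H:9]2C[C@@:6](C#N)([CH:1]=[CH:5]2)[O:7]1` and `C[C:6]1=[CH:1][CH:5]=[CH:9]C1.C[CH:4]=[O:7]>>C[C@@:6]12C[C@@H:9]([CH:5]=[CH:1]1)[C@H:4](C)[O:7]2`.

Taken from left to right as drawn, the one reaction is a hetero-Diels-Alder reaction of a diene with a heterodienophile and so is the other.

Same in both, the cyano member drawn first and the methyl member drawn second: the aldehyde and a five-membered carbon ring. These two separate molecules stand on the left-hand side of each member. The ring has double bonds C1-C6 and C9-C5, linked by the single bond C5-C1, and a methylene carbon between C6 and C9; the aldehyde has the double bond C4-O7. On the right-hand side of each member stands one bicyclic molecule. It has two bonds that the left-hand side lacks: C9-C4 and C6-O7. They close a six-membered ring of C6, C1, C5, C9, C4 and O7, and the methylene carbon is now a one-atom bridge across it. C1-C6, C9-C5 and C4-O7 each drop to a single bond; C5-C1 rises to a double bond. The one changed group is the substituent on C6: a cyano group in the cyano member, a methyl group in the methyl member. On both sides it sits directly on an atom whose bonds change: on the left on C6 of the double bond C1-C6, on the right on C6 with its new bond to O7. The methyl on C4 belongs to the aldehyde in both members and is a separate thing.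

Structures are not part of the comparison: reactants and products are those optimised at B3LYP-D3(BJ)/def2-SVP for both levels; only the level changes; the reaction energies stay electronic and in the gas phase; a difference of 1.0 kcal/mol or less is too close to call; above that, the lower reaction energy is the more negative or less positive one; right-hand side less left-hand side, taken between the separate, relaxed molecules of the two sides: that is either member's reaction energy. At B3LYP-D3(BJ)/def2-SVP, -1.1 kcal/mol is computed as the reaction energy of the cyano member, -9.9 kcal/mol as that of the methyl member: the methyl member is lower in reaction energy by 8.8 kcal/mol. The cyano member's reaction energy at B3LYP-D3(BJ)/def2-TZVP amounts to 4.5 kcal/mol, the methyl member's to -4.0 kcal/mol; the two differ by 8.5 kcal/mol, with the methyl member the lower. Run the methyl member's reaction forwards and the cyano member's backwards, on paper: the energy of that exchange is the methyl member's reaction energy less the cyano member's. The shifts from B3LYP-D3(BJ)/def2-SVP to B3LYP-D3(BJ)/def2-TZVP are +5.6 kcal/mol (the cyano member) and +5.9 kcal/mol (the methyl member); that takes the difference from -8.8 kcal/mol to -8.5 kcal/mol: a change of 0.3 kcal/mol. In this class, where 527 pairs of 530 reactions are counted, by size, reaction energies shift by 6.7 kcal/mol in the median and differences change by 0.4 kcal/mol; eight in ten differences change by no more than 1.0 kcal/mol; for the 381 pairs that can be ranked at B3LYP-D3(BJ)/def2-SVP, the ranking at B3LYP-D3(BJ)/def2-TZVP is the same in 360, reversed in 2 and too close to call in 19; this pair was itself counted. Given a further pair from this class, no correction is applied: the difference at B3LYP-D3(BJ)/def2-SVP is taken over at B3LYP-D3(BJ)/def2-TZVP, and eight times out of ten that misses by 1.0 kcal/mol or less; of the 381 ranked pairs the ranking survives in 360; for a single reaction energy the median shift is 6.7 kcal/mol, two times the difference's 0.4 kcal/mol or more; the accuracy of either level is not what these counts test. Carried over unchanged, this pair's difference would be off by 0.3 kcal/mol, within the 1.0 kcal/mol allowed; the ranking is the same both times: the methyl member lies lower at B3LYP-D3(BJ)/def2-SVP and at B3LYP-D3(BJ)/def2-TZVP.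

How often such an estimate holds was counted on some computed cases of the class; for further cases it may hold less often.

On the same geometries the more reliable ωB97M-V/def2-TZVP gives reaction energies of -5.9 kcal/mol for the cyano member and -13.0 kcal/mol for the methyl member. In electronic energy the step for the cyano member is therefore downhill, not uphill.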